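Read the groups off the drawing: `O=[C:9]=[CH:4]/[CH:1]=[C:7](/c1cccnc1)[CH:5]=[CH2:8]>>O=[C:9]1[CH2:8][CH:5]=[C:7](c2cccnc2)[CH:1]=[CH:4]1`. What stands at the two ends of the open chain? C9 is the ketene carbon, double-bonded to oxygen and to C4, and C8 is a methylene end, double-bonded to C5. What sits next to those ends? C4 and C5 each carry one hydrogen, and C5 is joined to C7, which bears a pyridyl group with one ring carbon between its point of attachment and the nitrogen. The step drawn here, read from left to right, is a six-electron ring closure of a dienylketene to a cyclohexa-2,4-dienone. So what has to change? The new bond C9-C8 closes the chain into a six-membered ring. C9-C4 drops to a single bond, and C4-C1 rises to a double bond. C1-C7 drops to a single bond, and C7-C5 rises to a double bond. C5-C8 drops to a single bond. And what do you have in the product? You have a ring ketone, with C9 as its carbonyl carbon between C8 and C4, and C8 as a ring methylene. One level serves throughout, B3LYP-D3(BJ)/def2-SVP, and the energies are electronic; as its zero a barrier has the minimum at the reactant end of the path; every structure stays as optimised in the gas phase; a solvent model changes the energy alone. This step's barrier is 6.9 kcal/mol in the gas phase and 6.7 kcal/mol in a conductor-like polarizable continuum model of toluene, and the shift is -0.2 kcal/mol. Taking the 67 counted steps of the class together, the median of the shifts is -0.2 kcal/mol, and -0.3 kcal/mol to -0.1 kcal/mol is the span of eight in ten; this step belongs to those counted and lies within that span. Where a further step of this class comes in, the class's rule gives that step's barrier in the conductor-like model of toluene as the one in the gas phase less 0.2 kcal/mol; the margin on that is 0.1 kcal/mol (so far does the span reach from its median); no error of a continuum model is in that margin, only the spread of the shift. Put to this step, the rule gives 6.9 kcal/mol less 0.2 kcal/mol, or 6.7 kcal/mol: to the tenth the barrier computed in the conductor-like model of toluene; had nothing been taken off, 0.2 kcal/mol would lie between the two.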